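The azide `COC(=O)[N:9]=[N+:2]=[N-:7]` carries the ester group on N9, which is bonded to the carbonyl carbon of that group. N2 is the central nitrogen of the chain, and N7 is the terminal nitrogen, with no substituent. The alkene `COC[C:3]1=[CH:5]CCC1` is a ring of five carbons whose double bond joins C3 and C5. C3 bears the methoxymethyl group, whose oxygen stands two bonds from the side chain's point of attachment, while C5 bears a single hydrogen. Three ring methylene groups lead from C5 back to C3.

The azide can add across this double bond in two orientations. On the methoxymethyl-bearing carbon at substituted nitrogen path, drawn as `COC(=O)[N:9]=[N+:2]=[N-:7].COC[C:3]1=[CH:5]CCC1>>COC[C@@:3]12CCC[C@@H:5]1[N:7]=[N:2][N:9]2C(=O)OC`, N9-C3 and N7-C5 form. On the methoxymethyl-bearing carbon at terminal nitrogen path, drawn as `COC(=O)[N:9]=[N+:2]=[N-:7].COC[C:3]1=[CH:5]CCC1>>COC[C@:3]12CCC[C@H:5]1[N:9](C(=O)OC)[N:2]=[N:7]2`, N9-C5 and N7-C3 form. Each orientation closes a new five-membered ring of C3, C5, N7, N2 and N9. In each product C3-C5 drops to a single bond, and N9-N2 drops to a single bond as well. C3 carries no hydrogen in either product, and C5 keeps its hydrogen in both. The two products differ in the neighbour of the ester-bearing nitrogen: N9 stands on C3 in one and on C5 in the other.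

The forecaster reasoned that the ester group would make the azide electron-poor and that the alkyl-substituted double bond would be the electron-rich component. It expected the filled pi orbital of the alkene to meet the empty orbital of the azide. The forecaster reasoned that N7 should reach toward C5 for its larger coefficient in that filled orbital. The forecaster argued that positive character should gather on C3 for its extra alkyl substitution. Both arguments would put N7 on C5 and N9 on C3. Bonding N9 and its ester group to a carbon that becomes quaternary should carry a penalty. The forecaster judged that electronic matching would outweigh that penalty. The forecaster expected that the methoxymethyl-bearing carbon at substituted nitrogen path would have the lower barrier.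

Energies are given in electronic energy at ωB97M-V/def2-TZVP//B3LYP-D3(BJ)/def2-SVP in the gas phase and a barrier is counted from the separated molecules, unless something else is named. The blind forecast that the methoxymethyl-bearing carbon at substituted nitrogen path would have the lower barrier does not hold: the barrier in electronic energy above the separated molecules at ωB97M-V/def2-TZVP//B3LYP-D3(BJ)/def2-SVP in the gas phase on the methoxymethyl-bearing carbon at substituted nitrogen path, 17.9 kcal/mol, and that on the methoxymethyl-bearing carbon at terminal nitrogen path, 18.5 kcal/mol, are about the same.

At each saddle point the reacting atoms form a ring of five atoms. Bond orders are Wiberg bond orders in the IAO basis, at B3LYP-D3(BJ)/def2-SVP. How far have the new bonds come at these two structures? N9-C3 has made 26% of its change in bond order at the transition state of the methoxymethyl-bearing carbon at substituted nitrogen path, and N7-C5 has made 34% of its change in bond order. The other orientation pairs C5 with N9 and C3 with N7. N9-C5 has made 27% of its change in bond order at the transition state of the methoxymethyl-bearing carbon at terminal nitrogen path, and N7-C3 has made 33% of its change in bond order. The transition state is early in both paths. The two paths are about the same in the mean share of their change in bond order that the two forming bonds have made and the synchronicity, all at the transition state.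

Now the distance between the two saddle points on the energy scale. The barrier in electronic energy above the separated molecules at ωB97M-V/def2-TZVP//B3LYP-D3(BJ)/def2-SVP in the gas phase of the methoxymethyl-bearing carbon at terminal nitrogen path and that of the methoxymethyl-bearing carbon at substituted nitrogen path lie 0.6 kcal/mol apart, which counts as about the same. The methoxymethyl-bearing carbon at substituted nitrogen path and the methoxymethyl-bearing carbon at terminal nitrogen path lie too close to name a winner.

The products come next, `COC[C@@]12CCC[C@@H]1N=NN2C(=O)OC` from one orientation and `COC[C@]12CCC[C@H]1N(C(=O)OC)N=N2` from the other. The reaction energy in electronic energy between the separate, relaxed molecules of the two sides at ωB97M-V/def2-TZVP//B3LYP-D3(BJ)/def2-SVP in the gas phase on the methoxymethyl-bearing carbon at substituted nitrogen path, -37.4 kcal/mol, is lower than that on the methoxymethyl-bearing carbon at terminal nitrogen path, -36.3 kcal/mol.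

The functional that supplied the geometries offers a second reading of the same two saddle points. The barrier in electronic energy above the separated molecules at B3LYP-D3(BJ)/def2-SVP in the gas phase on the methoxymethyl-bearing carbon at substituted nitrogen path, 10.0 kcal/mol, and that on the methoxymethyl-bearing carbon at terminal nitrogen path, 11.0 kcal/mol, are about the same.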